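The question is how high the barrier of this step is, and from where and at which level it is counted.

In `CC(C)[N:9]=[N+:7]=[N-:6]` an isopropyl group sits on N9, at one end of the azide chain, and N6 at the other end carries no group. In `N#C[C:1](C#N)=[CH2:5]` both cyano groups sit on C1, and C5 is a bare methylene end. The product as drawn is `CC(C)[N:9]1[N:7]=[N:6][C:1](C#N)(C#N)[CH2:5]1`, a five-membered ring. N9-C5 and N6-C1 form, while N9-N7 and C5-C1 drop to single bonds. As drawn, from left to right, this step is a 1,3-dipolar cycloaddition of an azide to an alkene.

From the structures one would expect the cyano groups on C1 to pull the alkene frontier orbitals down. The forecaster reasoned that both cyano groups would stabilise a negative charge developing on C1. It reasoned that this should bring the barrier down relative to an unactivated alkene. The forecaster thought that trading two pi bonds for two sigma bonds would make the step clearly downhill. Lost conjugation with the cyano groups and the new ring should reduce that gain somewhat.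

The barrier comes first. For the numbers, energies are given in electronic energy at ωB97M-V/def2-TZVP//B3LYP-D3(BJ)/def2-SVP in the gas phase and a barrier is counted from the separated molecules, unless something else is named. The calculation gives a 12.0 kcal/mol barrier at ωB97M-V/def2-TZVP//B3LYP-D3(BJ)/def2-SVP in the gas phase, in electronic energy, above the separated molecules. The blind forecast of 12.0 kcal/mol for the barrier in electronic energy above the separated molecules at ωB97M-V/def2-TZVP//B3LYP-D3(BJ)/def2-SVP in the gas phase turned out exactly right, which counts as a hit.

A second starting point is the complex of the two partners. The same saddle point then has a 16.2 kcal/mol barrier at ωB97M-V/def2-TZVP//B3LYP-D3(BJ)/def2-SVP in the gas phase, in electronic energy, above the complex of the two partners. Counted from the complex of the two partners the barrier in electronic energy at B3LYP-D3(BJ)/def2-SVP in the gas phase is 6.2 kcal/mol higher than counted from the separated molecules. One caution: in a basis of this size each partner borrows the other's basis functions once the two are close, which lowers the complex and the transition state by a few kcal/mol against the separated molecules (basis-set superposition).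

Now the level of theory. Keeping the structures of the saddle point and of the minima on both sides as B3LYP-D3(BJ)/def2-SVP gave them, the barrier in electronic energy above the separated molecules in the gas phase is 7.3 kcal/mol at B3LYP-D3(BJ)/def2-SVP, 10.5 kcal/mol at M06-2X/6-311+G(d,p), 9.5 kcal/mol at M06-2X/6-31G(d), 9.2 kcal/mol at PBE0-D3(BJ)/def2-TZVP and 12.0 kcal/mol at ωB97M-V/def2-TZVP. Taken one at a time, with B3LYP-D3(BJ)/def2-SVP as the reference, M06-2X/6-311+G(d,p)//B3LYP-D3(BJ)/def2-SVP gives a barrier, counted from the separated molecules, that is 3.2 kcal/mol higher, in electronic energy in the gas phase. Likewise, with B3LYP-D3(BJ)/def2-SVP as the reference, M06-2X/6-31G(d)//B3LYP-D3(BJ)/def2-SVP gives a barrier, counted from the separated molecules, that is 2.2 kcal/mol higher, in electronic energy in the gas phase. In the same way, with B3LYP-D3(BJ)/def2-SVP as the reference, PBE0-D3(BJ)/def2-TZVP//B3LYP-D3(BJ)/def2-SVP gives a barrier, counted from the separated molecules, that is 1.9 kcal/mol higher, in electronic energy in the gas phase.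

The last question is where the step leads. The path ends with a -12.0 kcal/mol reaction energy at B3LYP-D3(BJ)/def2-SVP in the gas phase, in electronic energy, between the minima at the two ends of the path. The two minima also show a -17.9 kcal/mol reaction energy at ωB97M-V/def2-TZVP//B3LYP-D3(BJ)/def2-SVP in the gas phase, in electronic energy, between the minima at the two ends of the path. The separate molecules give a -22.4 kcal/mol reaction energy at ωB97M-V/def2-TZVP//B3LYP-D3(BJ)/def2-SVP in the gas phase, in electronic energy, between the separate, relaxed molecules of the two sides. The blind forecast of -32.0 kcal/mol for the reaction energy in electronic energy between the separate, relaxed molecules of the two sides at ωB97M-V/def2-TZVP//B3LYP-D3(BJ)/def2-SVP in the gas phase turned out 9.6 kcal/mol too low.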